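Student: How close can somebody come to the barrier and the transition state of this cycloaddition from the drawn structures alone?

Let us begin with what the forecaster could see, and what stayed hidden. It saw the two reactants, the product, the list of bonds that change, the level and the medium. It saw no energy, no length, no bond order. The whole reaction is `Cl/[CH:2]=[CH:9]/[CH:5]=[CH2:8].C1CC1[CH:1]=[O:4]>>Cl[C@H:2]1[CH:9]=[CH:5][CH2:8][C@H:1](C2CC2)[O:4]1`. To fix the names, partner A is `[CH2:8]=[CH:5]/[CH:9]=[CH:2]/Cl`, which bears C2, C5, C8 and C9, and partner B is `[O:4]=[CH:1]C1CC1`, which bears C1 and O4. Two new bonds are drawn in the product: C8-C1 forms and C2-O4 forms, so a six-membered ring with one oxygen atom closes. The chlorine atom stands on C2 and the cyclopropyl group on C1. In the same step, as drawn, C5-C9 rises to a double bond, while C8-C5, C9-C2 and C1-O4 each drop to a single bond.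

From this the forecaster reasoned toward a barrier. It thought that a carbonyl group would be a poor partner for a plain cycloaddition of this kind. It reasoned that the chlorine atom would pull electron density out of the four-carbon chain, so that neither molecule should be strongly activated. The barrier was therefore expected in the range of thermally demanding cycloadditions.

Next came the two new bonds. The forecaster expected them to develop at unequal rates. It pictured the unsubstituted chain end attacking the carbonyl carbon while the oxygen atom would reach its carbon more slowly. It argued that the chlorine atom could tolerate some positive charge on its carbon. The carbon-carbon contact should thus be the tighter of the two at the saddle point, and the carbon-oxygen contact was expected to be clearly longer. As to where on the path the saddle point would lie, the forecaster judged that bond formation would be substantial yet incomplete, so it guessed a place in the middle region.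

Now to the calculation, geometry before energy. The reacting atoms form a ring of six at the saddle point, in the exo arrangement. The optimised saddle point has a C8-C1 distance of 2.01 Å at the transition state. On this carbon-carbon contact, the forecast of 2.08 Å for C8-C1 came out 0.07 Å too long, which counts as a hit. The other contact is found with a C2-O4 distance of 2.04 Å. The forecast of 2.30 Å for C2-O4 came out 0.26 Å too long.

How far have the bonds come by then? A word on definitions: the bond orders are of Wiberg's kind, in the IAO basis and the charges are IAO charges, at B3LYP-D3(BJ)/def2-SVP. By that count C8-C1 has made 49% of its change in bond order at the transition state, and C2-O4 has made 31% of its change in bond order. Over both, the two forming bonds have made 40% of their change in bond order on average. Concerning the place of the saddle point on the path, the blind forecast that the transition state would be central holds: the saddle point is central.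

What remains is the height of the climb. One convention applies: unless something else is named, an energy here is an electronic energy at ωB97M-V/def2-TZVP on geometries from B3LYP-D3(BJ)/def2-SVP in the gas phase, and a barrier is counted from the separated molecules. Splitting the climb into its parts, the 26.5 kcal/mol of electronic energy to distort partner A, the 17.8 kcal/mol of electronic energy to distort partner B and the electronic interaction energy of -19.4 kcal/mol between them add up to the barrier of 24.9 kcal/mol in electronic energy above the separated molecules at B3LYP-D3(BJ)/def2-SVP in the gas phase. For the climb itself the calculation yields a barrier in electronic energy above the separated molecules at ωB97M-V/def2-TZVP//B3LYP-D3(BJ)/def2-SVP in the gas phase that comes to 28.8 kcal/mol. For that quantity, the blind forecast of 27.0 kcal/mol for the barrier in electronic energy above the separated molecules at ωB97M-V/def2-TZVP//B3LYP-D3(BJ)/def2-SVP in the gas phase came out 1.8 kcal/mol too low, which counts as a hit.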